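Before trusting any barrier, look at what is drawn: `C[C:6](=[CH2:9])[CH-:5][N+:3](C1CC1)=[CH2:8]>>C[C:6]1=[CH:5][N:3](C2CC2)[CH2:8][CH2:9]1`. What stands on the reacting atoms? N3 carries a cyclopropyl group and the formal positive charge, and it is doubly bonded to the methylene end C8. C5 carries one hydrogen and the formal negative charge, and it links N3 to C6. C6 bears a methyl group and is doubly bonded to another methylene end, C9.

What has to change to reach the product? C8-C9 forms. C5-C6 rises to a double bond. N3-C8 drops to a single bond, and C6-C9 drops to a single bond as well. The product is a five-membered ring holding N3, C5, C6, C8 and C9, with no formal charges left. The cyclopropyl group stays on N3 and the methyl group stays on C6. As drawn, from left to right, this step is a 1,5-electrocyclisation of a C-vinyl azomethine ylide.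

A barrier is always a barrier at some level, so the sceptic's next task is to pin down how the structures were obtained. The saddle point and the minima on both sides were optimised at B3LYP-D3(BJ)/def2-SVP, and every other level here is a single point on those structures. Here the level is B3LYP-D3(BJ)/def2-SVP in the gas phase, energies are told in electronic energy and a barrier is measured from the reactant at its lowest located minimum, save where something else is named. How much of the barrier depends on the level? What are the values themselves? And what separates product from reactant in energy?

Start with the level that keeps the functional and swaps the basis set. With B3LYP-D3(BJ)/def2-SVP as the reference, B3LYP-D3(BJ)/6-31G(d)//B3LYP-D3(BJ)/def2-SVP moves the barrier, counted from the reactant at its lowest located minimum, by no more than 0.9 kcal/mol, in electronic energy in the gas phase: the two values count as about the same. The next level to test swaps functional and basis set at once. With B3LYP-D3(BJ)/def2-SVP as the reference, PBE0-D3(BJ)/def2-TZVP//B3LYP-D3(BJ)/def2-SVP moves the barrier, counted from the reactant at its lowest located minimum, by no more than 0.4 kcal/mol, in electronic energy in the gas phase: the two values count as about the same.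

A shift is only a difference, and a careful reader asks for the values behind it. Level after level on the same structures (the saddle point and the minima on both sides, from B3LYP-D3(BJ)/def2-SVP), the barrier in electronic energy above the reactant at its lowest located minimum in the gas phase reads 10.0 kcal/mol at B3LYP-D3(BJ)/def2-SVP, 9.1 kcal/mol at B3LYP-D3(BJ)/6-31G(d), 8.9 kcal/mol at PBE0-D3(BJ)/def2-SVP and 9.6 kcal/mol at PBE0-D3(BJ)/def2-TZVP.

The same question remains for the far end of the path: what is the energy of the product relative to the reactant? The calculation gives a reaction energy of -41.0 kcal/mol at B3LYP-D3(BJ)/def2-SVP in the gas phase, in electronic energy, between the reactant and the product, each at its lowest located minimum. Beside it stands a reaction energy of -43.3 kcal/mol at B3LYP-D3(BJ)/6-31G(d)//B3LYP-D3(BJ)/def2-SVP in the gas phase, in electronic energy, between the reactant and the product, each at its lowest located minimum. Next comes a reaction energy of -47.3 kcal/mol at PBE0-D3(BJ)/def2-SVP//B3LYP-D3(BJ)/def2-SVP in the gas phase, in electronic energy, between the reactant and the product, each at its lowest located minimum. The remaining entry is a reaction energy of -44.7 kcal/mol at PBE0-D3(BJ)/def2-TZVP//B3LYP-D3(BJ)/def2-SVP in the gas phase, in electronic energy, between the reactant and the product, each at its lowest located minimum.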